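I begin with what the forecaster had. The forecaster saw the structures and the bonds that change. It saw no number of the calculation. I write down the same thing it saw: `c12OC(C)([C@H:7]([C@@H:8](c2cc(cc1)C#N)N(c1ccccc1)CCC(OCC)=O)[O:5][C:2](=[O:6])C)C>>c1ccccc1N(CCC(=O)OCC)[C:8]1=[CH:7]C(C)(C)Oc2c1cc(C#N)cc2.[OH:6][C:2](C)=[O:5]`

I read it atom by atom. C7 carries the acetate through O5. C8 is its ring neighbour and bears H8, the nitrogen and a carbon of the arene. O6 is the carbonyl oxygen of the acetate. Now the changes as drawn. C7-O5 breaks. C8-H8 breaks. O6-H8 forms. C8-C7 rises to a double bond. O5-C2 becomes double, and C2-O6 turns into a single bond. As drawn, the step is a loss of acetic acid from an acetate.

Now I follow the forecaster's line. The forecaster pictured O6 reaching over to take H8 from C8. It pictured a polarised transition state with partial positive charge on C7. The forecaster reasoned that a secondary C7 would help. It reasoned that H8 should be activated by its benzylic carbon bearing nitrogen. It expected the developing alkene to gain conjugation with the aryl ring and the nitrogen lone pair. That conjugation should lower the barrier further. Against this, the forecaster argued that the neighbouring carbon would withdraw electron density from C7. It expected the cyano group to make the arene electron-poor. The forecaster weighed these points and guessed one figure for the barrier.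

It then turned to the lengths. The forecaster expected C7-O5 to be heavily stretched, with cation-like character. It expected the proton to be in mid-transfer. It reasoned that O6-H8 should be fairly short, since C8-H8 would be activated and the carboxylate-like oxygen would be a good base.

Now I go to the calculation. Both energies and geometries were obtained with OrbMol v2 (a neural network potential). The potential mimics ωB97M-V in def2-TZVPD. Electronic energies were corrected by a small network trained on similar steps at the potential's target DFT level. Barriers start from the starting minimum, as gas-phase electronic energy.

How high is the step? The calculation shows a 49.7 kcal/mol barrier. The blind guess of 41.0 kcal/mol for the barrier turned out 8.7 kcal/mol too low. The step as drawn carries an energy of reaction of 4.4 kcal/mol between the two end minima, with the products still together as one complex. The barrier is that of one initial conformer.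

I commit to the geometry next. Wiberg bond orders are those of GFN2-xTB. I begin at the transition state with the new partner of the hydrogen. The computed structure shows an O6-H8 separation of 1.21 Å in the transition state. The guess of 1.27 Å for O6-H8 turned out 0.06 Å too long. The same picture carries a bond order of 0.45 for O6-H8. The product has O6-H8 measuring 0.97 Å in the path's last minimum.

Now the other partner of the hydrogen. The reactant has C8-H8 at 1.09 Å at the reactant end. The saddle point has a C8-H8 separation of 1.41 Å at the saddle point, with a bond order of 0.36 for C8-H8.

I move on to the acetate unit. Its two carbon-oxygen bonds show a bond order of 1.38 for C2-O6 and a bond order of 1.48 for O5-C2. The two ring carbons show a bond order of 1.32 for C8-C7.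

One bond remains, the one that releases the acetate. The reactant holds C7-O5 at 1.44 Å in the path's first minimum. The saddle point carries a bond order of 0.37 for C7-O5. Its geometry gives C7-O5 of length 1.91 Å in the transition state. The forecast of 2.12 Å for C7-O5 ended up 0.21 Å too long. Zero-point energy is not part of the electronic energies, and a hydrogen moves in this step.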